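The chloro member: `Cl[CH2:7]/[CH:1]=[CH:5]\[CH:3]=[CH2:9]>>Cl/[CH:7]=[CH:1]/[CH:5]=[CH:3]\[CH3:9]`

The methoxy member: `CO[CH2:7]/[CH:1]=[CH:5]\[CH:3]=[CH2:9]>>CO/[CH:7]=[CH:1]/[CH:5]=[CH:3]\[CH3:9]`

Taken from left to right as drawn, the one reaction is a [1,5]-sigmatropic hydrogen shift and so is the other.

Both reactions run along the same five-carbon chain, C7, C1, C5, C3, C9, and move the same hydrogen, H7. On the left-hand side of each stands a diene: C9 is its methylene end, and C7 is a saturated carbon carrying H7 and the group. On the right-hand side stands a diene with its double bonds in new places: C9 is now a methyl carbon carrying the former H7, and C7 is a doubly bonded carbon. H7-C9 forms and H7-C7 breaks. C7-C1 and C5-C3 each rise to a double bond; C1-C5 and C3-C9 each drop to a single bond. The one group changed is the one on C7: a chlorine atom in the chloro member, a methoxy group joined through its oxygen in the methoxy member. On both sides it sits directly on C7, an atom whose bonds change, at the opposite end of the chain from C9.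

Two reaction energies within 1.0 kcal/mol of each other are too close to call; otherwise the more negative one is named as the lower; one definition serves both members: right-hand side less left-hand side, taken between the reactant and the product, each at its lowest located minimum; structures are not part of the comparison: reactants and products are those optimised at B3LYP-D3(BJ)/def2-SVP for both levels; only the level changes; the reaction energies stay electronic and in the gas phase.

At B3LYP-D3(BJ)/def2-SVP the reaction energy of the chloro member is -3.3 kcal/mol and that of the methoxy member -9.4 kcal/mol: the methoxy member is lower in reaction energy by 6.1 kcal/mol.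

For the reaction energy at B3LYP-D3(BJ)/def2-TZVP the calculation returns -2.2 kcal/mol for the chloro member and -8.2 kcal/mol for the methoxy member; the difference comes to 6.0 kcal/mol, and the lower value belongs to the methoxy member.

On paper, the methoxy member's reaction forwards and the chloro member's backwards add up to an exchange, whose energy is the methoxy member's reaction energy less the chloro member's.

The step from B3LYP-D3(BJ)/def2-SVP to B3LYP-D3(BJ)/def2-TZVP changes the reaction energy of the chloro member by +1.1 kcal/mol and that of the methoxy member by +1.2 kcal/mol: the difference goes from -6.1 kcal/mol to -6.0 kcal/mol, a change of 0.1 kcal/mol.

For 146 pairs from 105 reactions of the class, the median sizes are 0.4 kcal/mol for the shift of a reaction energy and 0.3 kcal/mol for the change of a difference; in eight pairs out of ten the change stays at 0.6 kcal/mol or less; ranking is possible at B3LYP-D3(BJ)/def2-SVP for 81 pairs: at B3LYP-D3(BJ)/def2-TZVP the ranking comes out the same in 66, opposite in none, too close to call in 15; that count includes this pair.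

On a further pair from this class, the difference at B3LYP-D3(BJ)/def2-TZVP can be put equal to the one at B3LYP-D3(BJ)/def2-SVP, a rule that is off by 0.6 kcal/mol or less eight times out of ten; in 66 of the 81 ranked pairs the lower member stays the same; single reaction energies are shifted more, but less than twice as much: 0.4 kcal/mol against 0.3 kcal/mol in the median; the accuracy of either level is not what these counts test.

Carried over unchanged, this pair's difference would be off by 0.1 kcal/mol, within the 0.6 kcal/mol allowed; the methoxy member stays the lower member, at B3LYP-D3(BJ)/def2-SVP and at B3LYP-D3(BJ)/def2-TZVP.

How often such an estimate holds was counted on some computed cases of the class; for further cases it may hold less often.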